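`CC[C:7]#[N+:6][CH2-:2].C[C:9](C)=[CH:1]C(=O)C(F)(F)F`

Notes to self on this step. Bonds to make: C7-C1 and C2-C9. Drawn double in the alkene, C1-C9 drops to a single bond. The whole reaction as drawn: `CC[C:7]#[N+:6][CH2-:2].C[C:9](C)=[CH:1]C(=O)C(F)(F)F>>CC[C:7]1=[N:6][CH2:2][C:9](C)(C)[C@@H:1]1C(=O)C(F)(F)F`. As drawn, from left to right, this step is a 1,3-dipolar cycloaddition of a nitrile ylide to an alkene.

Going through the atoms once, for later use. In the nitrile ylide, C7 carries the ethyl group and is triple-bonded to N6, which has the formal positive charge. N6 is also bonded to C2, a methylene end with the formal negative charge. So this partner offers two carbon ends, C7 and C2, with N6 between them. In the alkene, C9 carries two methyl groups, and C1 carries one hydrogen and a carbonyl group whose carbon bears the trifluoromethyl group. In the drawn product, C7 is bonded to C1 and C2 to C9, N6 is double-bonded to C7 and single-bonded to C2, and both formal charges are gone. The drawn product holds a five-membered ring with one nitrogen in it. C9 keeps both methyl groups, and C1 keeps its carbonyl group.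

The transition state in the calculation is s-cis: the carbonyl group on C1 has its oxygen on the same side of its bond to C1 as the double bond C1-C9.

For the energies in these notes, barriers are counted from the complex of the two partners; unless something else is named they are given in electronic energy, in the gas phase, at B3LYP-D3(BJ)/def2-SVP. For the bonds, by bond order is meant the Wiberg bond order in the IAO basis.

Where on the path does the transition state lie? The transition state comes at 26% of the stretch of the path in which the bonds change. Read C7-C1 and C2-C9 at that place: 26% into the stretch of the path in which the bonds change, the electronic energy at B3LYP-D3(BJ)/def2-SVP in the gas phase stands at 4.6 kcal/mol above the complex of the two partners; C7-C1 is 2.64 Å long (bond order 0.12), C2-C9 is 2.32 Å long (0.30). For the climb, the calculation has a 4.6 kcal/mol barrier at B3LYP-D3(BJ)/def2-SVP in the gas phase, in electronic energy, above the complex of the two partners. Right beside it stands a 5.3 kcal/mol barrier at ωB97M-V/def2-TZVP//B3LYP-D3(BJ)/def2-SVP in the gas phase, in electronic energy, above the complex of the two partners.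

How far have C2-C9 and C7-C1 come in bond order at the transition state? At the transition state the two forming bonds stand, on average, at 21% of their change in bond order; under 40% counts as early and over 60% as late, so it is early; the per cent of the stretch measures something else, the place on the way.

Do C2-C9 and C7-C1 change together or one after the other? Along the path C2-C9 changes before C7-C1. Taking each bond by itself, C2-C9 is half changed at 37% of the stretch of the path in which the bonds change, and C7-C1 is half changed at 65% of that stretch. Along the path the bonds change in one stage.

Now C7-C1 and C2-C9 once more: 100% into the stretch of the path in which the bonds change, the electronic energy at B3LYP-D3(BJ)/def2-SVP in the gas phase stands at 40.5 kcal/mol below the complex of the two partners; C7-C1 is 1.67 Å long (bond order 0.86), C2-C9 is 1.57 Å long (0.95).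

The path goes on beyond the point at 100% of that stretch: the energy there is still 15.0 kcal/mol above the minimum at the product end of the path. For the whole step the calculation has a reaction energy of -55.5 kcal/mol at B3LYP-D3(BJ)/def2-SVP in the gas phase, in electronic energy, between the minima at the two ends of the path. This step's reaction energy is better taken from ωB97M-V/def2-TZVP, which on the same geometries gives -66.9 kcal/mol.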